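`C[c:1]1[n:10][n:7][cH:6][n:8][n:9]1.CC/[CH:3]=[CH:11]/[N+](=O)[O-]>>CC[C@H:3]1[C@@:1]2(C)[N:10]=[N:7][C@H:6]([N:8]=[N:9]2)[C@@H:11]1[N+](=O)[O-]`

`C[c:1]1[n:10][n:7][cH:6][n:8][n:9]1.CO/[CH:3]=[CH:11]/[N+](=O)[O-]>>CO[C@@H:3]1[C@:1]2(C)[N:10]=[N:7][C@@H:6]([N:8]=[N:9]2)[C@H:11]1[N+](=O)[O-]`

Each of the two reactions drawn here, read from left to right, is a Diels-Alder reaction of an azine with an alkene or allene.

Same in the ethyl member and the methoxy member: the azine, a tetrazine, which is a six-membered ring of four nitrogens and two carbons, with a methyl group on one ring carbon and a hydrogen on the other. By labels the ring runs C1, N10, N7, C6, N8, N9, with the methyl group on C1 and the hydrogen on C6. The partner in both is a nitroalkene: C3 and C11 are the alkene carbons, and the nitro group sits on C11.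

C1-C3 and C6-C11 form, and no bond is drawn as breaking. C1-N9, C1-N10, N8-C6 and N7-C6 each drops to a single bond. N9-N8 and N10-N7 each rises to a double bond. C3-C11 drops to a single bond.

The one changed group sits on C3: an ethyl group in the ethyl member, a methoxy group, bound through its oxygen, in the methoxy member. C3 is itself an atom that takes a new bond, the one to C1.

Each product is bicyclic: bridgeheads C1 and C6 are linked by three two-atom bridges, N10-N7, N9-N8 and C3-C11.

All barriers here are electronic energies in the gas phase; which barrier is the lower is said only for gaps over 1.0 kcal/mol; either member's barrier starts from the separated molecules; both levels use one set of geometries, optimised at B3LYP-D3(BJ)/def2-SVP.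

At B3LYP-D3(BJ)/def2-SVP one finds a barrier of 14.0 kcal/mol for the ethyl member and of 15.8 kcal/mol for the methoxy member: the ethyl member has the lower barrier, by 1.8 kcal/mol.

For the ethyl member the barrier at B3LYP-D3(BJ)/def2-TZVP is 18.4 kcal/mol, for the methoxy member it is 21.3 kcal/mol, a gap of 2.9 kcal/mol with the ethyl member as the lower.

Between B3LYP-D3(BJ)/def2-SVP and B3LYP-D3(BJ)/def2-TZVP the two barriers move by +4.4 kcal/mol (the ethyl member) and +5.5 kcal/mol (the methoxy member); the gap, the methoxy member's barrier less the ethyl member's, goes from +1.8 kcal/mol to +2.9 kcal/mol: a move of 1.1 kcal/mol.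

Across 406 counted pairs of 314 reactions in this class, the sizes of the moves have these medians: 4.3 kcal/mol for a barrier, 0.6 kcal/mol for a gap; for eight of ten gaps the move is 1.3 kcal/mol or less; among the 254 pairs with a called gap at B3LYP-D3(BJ)/def2-SVP the order is the same at B3LYP-D3(BJ)/def2-TZVP for 203, the other way round for none and too close to call for 51; this pair is one of those counted.

If a further pair of this class is in question, what the gap is at B3LYP-D3(BJ)/def2-SVP serves as the estimate at B3LYP-D3(BJ)/def2-TZVP, and eight of ten stay within 1.3 kcal/mol of that; against a gap's 0.6 kcal/mol, a barrier's own median move is 4.3 kcal/mol: twice as much or more; none of these numbers says how accurate either level is.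

The gap of this pair moves by 1.1 kcal/mol, which lies within the 1.3 kcal/mol that covers eight cases of ten; and the order stands: the lower barrier is the ethyl member's at B3LYP-D3(BJ)/def2-SVP and at B3LYP-D3(BJ)/def2-TZVP.

How often such an estimate holds was counted on some computed cases of the class; for further cases it may hold less often.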